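In `[Cl:2][C:8][Cl:9].COC[C:5]#[CH:1]>>COC[C:5]1=[CH:1][C@@:8]1([Cl:2])[Cl:9]`, the groups at the reacting atoms can be read off the drawing: two chlorine atoms, Cl2 and Cl9, sit on C8, a methoxymethyl group sits on C5, and a single hydrogen sits on C1. The step drawn here, read from left to right, is an addition of a singlet carbene to an alkyne (a cyclopropene forms). The carbene is dichlorocarbene, `[Cl:2][C:8][Cl:9]`: C8 is bonded to Cl2 and Cl9 and to no other atom, and it has two bonds as drawn. The alkyne is methyl propargyl ether, `[CH:1]#[C:5]COC`. Its triple bond joins C1 and C5, and the two ends of that bond differ: C1 is the terminal carbon and bears the hydrogen, whereas C5 is attached to a methylene carbon. That methylene carbon carries the ether oxygen, and the oxygen carries a methyl group, which places the oxygen two bonds away from C5. Both reactants are neutral as drawn, and every atom of the two reappears in the single product. Two bonds form in this step, C8-C1 and C8-C5, and both of them end at the carbene carbon. C1-C5 drops from a triple to a double bond. Both chlorine atoms remain on C8, and the methylene, oxygen and methyl atoms of the side chain keep the connections they had. New in `COC[C:5]1=[CH:1][C:8]1([Cl:2])[Cl:9]` is a three-membered carbon ring made up of C1, C5 and C8, in which C8 now has four bonds: two to chlorine and two to the ring carbons. Barriers from the complex of the two partners, in electronic energy, in the gas phase, on geometries optimised at B3LYP-D3(BJ)/def2-SVP. At B3LYP-D3(BJ)/def2-SVP the saddle point lies 5.0 kcal/mol below the separated molecules and above the complex to which they first bind, 6.0 kcal/mol below them: the barriers here count from that complex. Keep basis-set superposition in mind: with a double-zeta basis, partners that sit close use each other's basis functions, so the complex and the saddle point both come out a few kcal/mol too low relative to the separated molecules. Between B3LYP-D3(BJ)/def2-SVP and ωB97M-V/def2-TZVP this step's barrier moves by +2.9 kcal/mol: from 1.0 kcal/mol to 3.9 kcal/mol. That move has a median of +3.5 kcal/mol in its class (111 steps computed alike) and runs from +2.4 kcal/mol to +5.5 kcal/mol in eight of ten: this step lies inside that span. For a next step of this class computed alike: add the class's median to the barrier at B3LYP-D3(BJ)/def2-SVP and allow for 2.0 kcal/mol: in eight of ten or more of these steps the sum lay that near the barrier at ωB97M-V/def2-TZVP. For this step the sum is 4.5 kcal/mol and the barrier at ωB97M-V/def2-TZVP 3.9 kcal/mol: 0.6 kcal/mol apart, within the allowance; without the median added the miss is 2.9 kcal/mol; this step is itself among the 111 steps counted.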